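I start with what the forecaster could see. It had the two structures, `[OH:8][c:4]1cn[nH:1][cH:3]1` and `O[C@H]1[C+]=C[N-]N1`, and the list of bonds that change. It knew the method and the medium. It saw no number of the calculation.

I read the structures myself. The reactant is a five-membered ring with two adjacent nitrogens. The hydroxyl group sits on C4. C3 is the neighbouring ring carbon, and it is joined to N1, which carries a hydrogen. In the product the hydroxyl group sits on C3. C4 is drawn with a positive charge, and the other nitrogen with a negative one. O8-C3 forms. O8-C4 breaks. The three reacting atoms, O8, C3 and C4, make a ring of three atoms at the transition state. Nothing leaves the molecule.

Now the forecast. The forecaster reasoned that the ring would give up its fully conjugated arrangement. It reasoned that separated charges would have to be created with no surroundings to help. It thought that the positive centre at C4 would get only weak support from its neighbour. The forecaster concluded that the cost of all this should be paid before the oxygen bridge is reached, so it expected a very high barrier. From the poor energy balance it expected a transition state lying toward the product. The forecaster pictured both carbon-oxygen distances as those of strongly stretched single bonds. It expected the forming bond to be somewhat the shorter of the two, since the saddle point should look like the product.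

I turn to the calculation, geometry first. I take the bridge itself. The calculation gives lengths of 1.64 Å for O8-C3 and 1.73 Å for O8-C4 at the transition state. For reference, the old bond starts as O8-C4 measuring 1.36 Å at the reactant end of the path. The new bond ends as O8-C3 measuring 1.38 Å at the product end of the path. The saddle point has a single imaginary frequency of 378i cm-1. On the course of the path, the path runs in one stage.

How far have the bonds changed? I need a convention here: bond orders are Wiberg bond orders in the IAO basis and charges are IAO charges, at B3LYP-D3(BJ)/def2-SVP. The calculation then gives O8-C3 with a bond order of 0.63 at the transition state and O8-C4 with a bond order of 0.60. As a mean, on average the two forming and breaking bonds stand at 53% of their change in bond order. The calculation also gives a synchronicity of 0.87 at the transition state.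

What about the charges on the bridge? For the carbon that gives up the oxygen, the calculation gives a charge of 0.13 e on C4 at the reactant end of the path. At the saddle point it gives a charge of -0.23 e on C4 at the transition state and a charge of 0.13 e on C3.

Now the energy. The convention comes before the number: energies are given in electronic energy at ωB97M-V/def2-TZVP//B3LYP-D3(BJ)/def2-SVP in the gas phase, unless something else is named, and a barrier is counted from the minimum at the reactant end of the path. The calculation gives a 96.8 kcal/mol barrier in electronic energy above the minimum at the reactant end of the path at ωB97M-V/def2-TZVP//B3LYP-D3(BJ)/def2-SVP in the gas phase. For the whole step it gives a reaction energy of 74.9 kcal/mol in electronic energy between the minima at the two ends of the path at ωB97M-V/def2-TZVP//B3LYP-D3(BJ)/def2-SVP in the gas phase.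

I go through the guesses one by one. On the height of the climb: the blind forecast of 78.0 kcal/mol for the barrier in electronic energy above the minimum at the reactant end of the path at ωB97M-V/def2-TZVP//B3LYP-D3(BJ)/def2-SVP in the gas phase came out 18.8 kcal/mol too low. On the place of the saddle point along the path: the blind forecast that the transition state would be late does not hold: this is a central transition state. On the new bond: the blind forecast of 1.80 Å for O8-C3 at the transition state came out 0.16 Å too long. On the old bond: the forecast of 1.85 Å for O8-C4 came out 0.12 Å too long, which counts as a hit.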